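`C[C:2](C)=[N+:5]=[N-:7].CO[C:6](C)=[CH2:8]`

Which bonds have to be made and broken, at C2, C8, N7 and C6, comes straight from the drawing: `C[C:2](C)=[N+:5]=[N-:7].CO[C:6](C)=[CH2:8]>>CO[C@:6]1(C)[N:7]=[N:5][C:2](C)(C)[CH2:8]1`. As drawn, from left to right, this step is a 1,3-dipolar cycloaddition of a diazo compound to an alkene. On the left stand two separate molecules. The diazo compound `C[C:2](C)=[N+:5]=[N-:7]` has a chain of three heavy atoms, C2, N5 and N7, with a formal plus charge on the middle atom N5 and a formal minus charge on the end atom N7. Two methyl groups sit on C2. The alkene `[CH2:8]=[C:6](C)OC` has its double bond between C6 and C8: C8 is a methylene end, and C6 carries a methoxy group and a methyl group. On the right stands one molecule, `CO[C@@:6]1(C)[CH2:8][C:2](C)(C)[N:5]=[N:7]1`, with a five-membered ring and no formal charges. Two new bonds join the two molecules: C2-C8 forms between the dimethyl-bearing carbon of the diazo compound and the methylene end of the alkene, and N7-C6 forms between the end nitrogen and the carbon that carries the methoxy group. Every atom of the left side ends up in the product. C2-N5 drops to a single bond. C8-C6 drops to a single bond as well. C6 becomes a stereocentre, drawn as one of its two mirror forms. Both reaction energies are taken between the separate, relaxed molecules of the two sides, the reactant side's energy being taken off the product side's; in this class two molecules become one; the geometries, the harmonic frequencies and the energies all come from one level, B3LYP-D3(BJ)/def2-SVP in the gas phase; free energies are for ideal gases at 298.15 K, each species at 1 atm. This step's reaction energy is -32.6 kcal/mol in electronic energy and -14.6 kcal/mol in free energy: a correction of +18.0 kcal/mol. The entropy term alone comes to +15.1 kcal/mol: the product is one molecule where two moved and turned freely, and that motion is now vibration; the rest of the correction, +2.9 kcal/mol, is zero-point energy and thermal enthalpy. Taking every class together, over 22,021 computed steps in which two molecules become one, none larger than 28 non-hydrogen atoms, +18.1 kcal/mol is the median correction, and from +16.1 kcal/mol to +19.7 kcal/mol lie four in five; a step of an unknown class can go by this: add 18.1 kcal/mol to its electronic reaction energy, give or take 2.0 kcal/mol. The margin is too narrow for some kinds of joining, though, whose correction is only about 15 kcal/mol. In this one class 719 steps are counted: median correction +18.4 kcal/mol, four fifths of them between +17.2 kcal/mol and +19.5 kcal/mol; this step's own correction lies inside that range. The class's rule gives a further step's reaction energy in free energy as its electronic reaction energy plus 18.4 kcal/mol, give or take 1.2 kcal/mol (how far that range reaches from its median); the margins told here describe the correction's spread, not the reaction energy's accuracy. Worked on this step, the rule by the count of molecules gives -14.5 kcal/mol; computed: -14.6 kcal/mol; 0.1 kcal/mol apart, inside the count's margin of 2.0 kcal/mol. By the class's median, -32.6 kcal/mol plus 18.4 kcal/mol, the estimate for this step is -14.2 kcal/mol: a gap of 0.4 kcal/mol to the computed -14.6 kcal/mol, inside the class's margin of 1.2 kcal/mol; on this step the rule by the count of molecules is the closer of the two. With the geometries unchanged, a better level, ωB97M-V/def2-TZVP, gives this step an electronic reaction energy of -40.0 kcal/mol.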